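`C[C:2]1(C)[CH:9]=[CH:8][C:3](c2cccc([N+](=O)[O-])c2)=[CH:5][S:4]1`

Two methyl groups sit on C2, the saturated ring carbon bonded to sulfur S4, and a nitrophenyl group sits on C3, which is bonded to C5, the ring carbon on the other side of S4. The step as drawn is `C[C:2]1(C)[CH:9]=[CH:8][C:3](c2cccc([N+](=O)[O-])c2)=[CH:5][S:4]1>>C[C:2](C)=[CH:9]/[CH:8]=[C:3](/c1cccc([N+](=O)[O-])c1)[CH:5]=[S:4]`. As drawn, from left to right, this step is a six-electron ring opening of a 2H-thiopyran, in which the bond from sulfur to the saturated ring carbon breaks, to an open-chain thiocarbonyl compound with a cis middle double bond. The drawn structures show that S4-C2 breaks. In the same step C2-C9 rises to a double bond, C8-C3 rises to a double bond and S4-C5 rises to a double bond, while C9-C8 drops to a single bond and C3-C5 drops to a single bond. C2 then stands in an alkene with its two methyl groups, and C5 and S4 hold the thiocarbonyl group.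

From the structures one would expect the price of the step to lie in the carbon-sulfur double bond. The forecaster reasoned that sulfur would make a weak pi bond to carbon. It expected this to cost much more energy than an oxygen analogue would. The forecaster judged that the methyl-bearing alkene at C2 would offset part of that cost. It concluded that the open chain should lie above the ring. The forecaster reasoned that the closure back to the ring should be easy. It concluded that the saddle point should lie close above the open chain.

What follows is electronic energy at ωB97M-V/def2-TZVP on geometries from B3LYP-D3(BJ)/def2-SVP in the gas phase wherever nothing else is named, with each barrier counted from the reactant at its lowest located minimum. For the climb to the saddle point the calculation finds a barrier in electronic energy above the reactant at its lowest located minimum at ωB97M-V/def2-TZVP//B3LYP-D3(BJ)/def2-SVP in the gas phase that comes to 31.9 kcal/mol. The blind forecast of 28.0 kcal/mol for the barrier in electronic energy above the reactant at its lowest located minimum at ωB97M-V/def2-TZVP//B3LYP-D3(BJ)/def2-SVP in the gas phase came out 3.9 kcal/mol too low. Zero-point energy comes next, with a barrier in electronic energy with zero-point energy above the reactant at its lowest located minimum at ωB97M-V/def2-TZVP//B3LYP-D3(BJ)/def2-SVP in the gas phase that comes to 30.4 kcal/mol. The enthalpy of activation is the enthalpy of the saddle point minus that of the reactant, that is, the electronic difference with vibrational and thermal energy included. Enthalpy stands at a barrier in enthalpy above the reactant at its lowest located minimum at ωB97M-V/def2-TZVP//B3LYP-D3(BJ)/def2-SVP in the gas phase that comes to 30.5 kcal/mol. Free energy then brings a barrier in free energy (harmonic, 1 atm) above the reactant at its lowest located minimum at ωB97M-V/def2-TZVP//B3LYP-D3(BJ)/def2-SVP in the gas phase that comes to 30.2 kcal/mol. The low modes, treated apart, leave a barrier in free energy (low modes after Grimme, 1 atm) above the reactant at its lowest located minimum at ωB97M-V/def2-TZVP//B3LYP-D3(BJ)/def2-SVP in the gas phase that comes to 30.1 kcal/mol. The standard state comes last, with a barrier in free energy (harmonic, 1 M) above the reactant at its lowest located minimum at ωB97M-V/def2-TZVP//B3LYP-D3(BJ)/def2-SVP in the gas phase that comes to 30.2 kcal/mol and a barrier in free energy (low modes after Grimme, 1 M) above the reactant at its lowest located minimum at ωB97M-V/def2-TZVP//B3LYP-D3(BJ)/def2-SVP in the gas phase that comes to 30.1 kcal/mol.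

Another starting point yields a barrier in electronic energy above the minimum at the reactant end of the path at ωB97M-V/def2-TZVP//B3LYP-D3(BJ)/def2-SVP in the gas phase that comes to 31.9 kcal/mol.

The path ends with a reaction energy in electronic energy between the minima at the two ends of the path at ωB97M-V/def2-TZVP//B3LYP-D3(BJ)/def2-SVP in the gas phase that comes to 25.8 kcal/mol. The path also shows a reaction energy in electronic energy between the minima at the two ends of the path at B3LYP-D3(BJ)/def2-SVP in the gas phase that comes to 20.0 kcal/mol. The step has a reaction energy in electronic energy between the separate, relaxed molecules of the two sides at ωB97M-V/def2-TZVP//B3LYP-D3(BJ)/def2-SVP in the gas phase that comes to 19.1 kcal/mol. The blind forecast of 12.0 kcal/mol for the reaction energy in electronic energy between the separate, relaxed molecules of the two sides at ωB97M-V/def2-TZVP//B3LYP-D3(BJ)/def2-SVP in the gas phase came out 7.1 kcal/mol too low.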